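Let us start, as always, with what is drawn. The first partner is `C/[CH:2]=[CH:9]\N`. Its double bond runs between C2 and C9; C2 carries a methyl group and C9 carries an amino group. The second partner is `[NH2:3][C:8]#[CH:6]`. Here N3 bears the hydrogen H3 and is joined to C8, and C8 is tied by a triple bond to the terminal carbon C6. The product is `C[CH:2]([CH:6]=[C:8]=[NH:3])[CH2:9]N`.

Which bonds have to change? C2-C6 forms, and C9-H3 forms. N3-H3 breaks. C9-C2 drops to a single bond, C8-C6 drops to a double bond, and N3-C8 rises to a double bond. Count the reacting atoms round, H3, N3, C8, C6, C2, C9, and you see the ring of six atoms at the transition state.

What would you expect with no computer at hand? The forecaster reasoned that C2 and C6 are each the carbon remote from nitrogen in its own partner and that both would therefore be the nucleophilic end. It reasoned that joining two such carbons should leave out the polar help that an ordinary reaction of this type enjoys, so the barrier should sit on the high side. The forecaster thought that the polarised bond from nitrogen to hydrogen and a product expected to lie below the reactants would trim the barrier somewhat. For the sequence, the forecaster expected the carbon-carbon bond to lead and H3 to stay with N3 until past the saddle point, where a developing charge separation would pull it across. The forecaster pictured a path in two stages through a single transition state, and it expected that transition state to be central.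

Now we walk the path. Two conventions before any number. On energies, unless something else is named, an energy here is an electronic energy at B3LYP-D3(BJ)/def2-SVP in the gas phase, and a barrier is counted from the complex of the two partners. On bonding, the bond orders are of Wiberg's kind, in the IAO basis and the charges are IAO charges.

Where does the top of the path lie? Look at the two carbons and at where H3 stands: at 33% of the stretch of the path in which the bonds change the electronic energy at B3LYP-D3(BJ)/def2-SVP in the gas phase is 32.7 kcal/mol above the complex of the two partners, with C9-H3 at 1.92 Å (bond order 0.12), C2-C6 at 1.92 Å (0.51), N3-H3 at 1.06 Å (0.78). That point is the saddle point, and the climb comes out as a barrier of 32.7 kcal/mol in electronic energy above the complex of the two partners at B3LYP-D3(BJ)/def2-SVP in the gas phase. On the same geometry, a second functional yields a barrier of 39.7 kcal/mol in electronic energy above the complex of the two partners at ωB97M-V/def2-TZVP//B3LYP-D3(BJ)/def2-SVP in the gas phase. As to the height, the blind forecast of 32.0 kcal/mol for the barrier in electronic energy above the complex of the two partners at B3LYP-D3(BJ)/def2-SVP in the gas phase came out 0.7 kcal/mol too low, which counts as a hit.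

And the place of the saddle point on the path? The blind forecast that the transition state would be central does not hold: judged by how far the bond changes have come, the transition state is early.

Next, keep your eye on H3, which sits between N3 and C9. Further toward the product end, at 74% of the stretch of the path in which the bonds change the electronic energy at B3LYP-D3(BJ)/def2-SVP in the gas phase is 15.4 kcal/mol above the complex of the two partners, with C9-H3 at 1.22 Å (bond order 0.71), C2-C6 at 1.60 Å (0.91), N3-H3 at 1.49 Å (0.22).

Do the bonds change in turn? C2-C6 reaches half of its change at 32% of the stretch of the path in which the bonds change, and N3-H3 reaches half of its change at 68% of that stretch. The blind forecast that C2-C6 would change before N3-H3 along the path holds: along the path N3-H3 lags behind C2-C6.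

One question is left, the number of stages. The forecast that the path would run in two stages does not hold: the path has a single stage.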